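The forecaster saw the structures, the bonds that change, the level and the medium. It saw no number of the calculation: no energy, no length, no bond order.

What do the structures show? The step as drawn is `C=[CH:6][CH:1](N)[NH:5]/[N:8]=[CH:4]/C>>C=[CH:6][C@H:4](C)/[N:8]=[NH+:5]/[CH-:1]N`. In the reactant C1 carries an amino group, the vinyl group through its carbon C6, and N5. N5 is joined to N8, and N8 is joined by a double bond to C4, which bears a methyl group. The chain C1, N5, N8, C4 thus links the two carbons between which C6 moves. C1-C6 breaks and the new bond C4-C6 forms. C4-N8 drops to a single bond, and N5 and N8, drawn with a single bond in the reactant, are drawn with a double bond in the product. The reactant is neutral. The product bears a positive formal charge on N5 and a negative one on C1.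

What could be foreseen from this? The forecaster pictured a shift of the vinyl group along the chain. It reasoned that C6 would be held between C1 and C4 in a cyclic arrangement. The forecaster reasoned that a charge-separated product would be costly to reach from a neutral molecule, so that the step should run uphill. The forecaster concluded that the transition state should resemble the product and lie late on the path. The forecaster argued that C6 would have to give up its bond to C1 before the charges on the product could develop. It expected C1-C6 to be stretched at the transition state. It expected the new C4-C6 bond to be already advanced there. The forecaster judged that the bridging arrangement across the chain and the charge-separated destination would both push the barrier up.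

What kind of path does the calculation find? The transition state has a single imaginary frequency of 608i cm-1, and the path has a single stage. Along that mode of motion, C4-C6 makes up 46% of the stretching of the two forming and breaking bonds in the imaginary mode, and C1-C6 makes up 54% of the stretching of the two forming and breaking bonds in the imaginary mode.

How much energy does the step cost? The level is ωB97M-V/def2-TZVP//B3LYP-D3(BJ)/def2-SVP in the gas phase and the energies are given in electronic energy, unless something else is named; a barrier is counted from the minimum at the reactant end of the path. The step carries a 26.2 kcal/mol reaction energy in electronic energy between the minima at the two ends of the path at ωB97M-V/def2-TZVP//B3LYP-D3(BJ)/def2-SVP in the gas phase. For the climb, the calculation gives a barrier of 72.9 kcal/mol in electronic energy above the minimum at the reactant end of the path at ωB97M-V/def2-TZVP//B3LYP-D3(BJ)/def2-SVP in the gas phase. The blind forecast of 50.0 kcal/mol for the barrier in electronic energy above the minimum at the reactant end of the path at ωB97M-V/def2-TZVP//B3LYP-D3(BJ)/def2-SVP in the gas phase lies 22.9 kcal/mol under the calculated value.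

What becomes of the bond that breaks? It starts the path with a C1-C6 distance of 1.51 Å at the reactant end of the path, and the optimised transition state has a C1-C6 distance of 2.09 Å at the transition state. The forecast of 2.20 Å for C1-C6 is 0.11 Å longer than the calculated value and counts as a hit.

And the bond that forms? It ends the path with a C4-C6 distance of 1.52 Å at the product end of the path, and the transition state has a C4-C6 distance of 1.86 Å at the transition state. The forecast of 2.05 Å for C4-C6 is 0.19 Å longer than the calculated value.

Where on the path does the transition state stand? By bond order is meant the Wiberg bond order in the IAO basis, by charge the IAO charge, at B3LYP-D3(BJ)/def2-SVP. The two carbon-carbon bonds show a C4-C6 bond order of 0.61 at the transition state and a C1-C6 bond order of 0.40. In the chain the computed structure has a C1-N5 bond order of 1.22 and a C4-N8 bond order of 1.37. Measured against the two ends of the path, C4-C6 stands at 61% of its change in bond order, and C1-C6 stands at 60% of its change in bond order. The two forming and breaking bonds have made 61% of their change in bond order on average. The blind forecast that the transition state would be late holds: this is a late transition state.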